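`C[C:2]#[N:7].C=N[CH:6]=O>>C=N[C:6](=O)/[N:7]=[CH:2]/C` Of the atoms in the formyl group and the cyano group, whose charge changes most on the way to the transition state? An N-methylene formamide and acetonitrile combine into one acyl imine. Two bonds form, C2-H6 and C6-N7, and one bond breaks, C6-H6; the reacting atoms form a ring of four atoms at the transition state. As to names, partner A is `C=N[CH:6]=O`, which bears H6 and C6, and partner B is `C[C:2]#[N:7]`, which bears C2 and N7. In the calculation the reactant end of the path is one complex in which the two partners lie side by side.

The IAO charges on the named atoms, at B3LYP-D3(BJ)/def2-SVP, in e, each at the reactant end of the path, at the transition state and at the product end: H6 0.10, 0.01, 0.12; C6 0.33, 0.47, 0.51; N7 -0.27, -0.38, -0.30; C2 0.16, 0.14, 0.10. C6 is the carbonyl carbon of the formyl group, placed between the oxygen, the imine nitrogen and the formyl hydrogen, and among the named atoms C6 has become more positive by 0.14 e on the way to the transition state, more than any other. The molecule that holds this carbonyl carbon also holds the methylene imine group, and partner A as a whole bears a net charge of +0.16 e at the transition state: it has given up that much negative charge to the other partner.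

Again reactant end, transition state, product end of the path: the Wiberg orders (IAO basis, at B3LYP-D3(BJ)/def2-SVP) of the bonds that change: C2-H6 0.00, 0.42, 0.92; C6-N7 0.00, 0.36, 1.05; C6-H6 0.89, 0.35, 0.00; C2-N7 2.87, 2.21, 1.87. C6-H6 is the formyl carbon-hydrogen bond and C6-N7 joins the carbonyl carbon to the nitrogen of the cyano group; at the transition state C6-H6, which breaks, has gone through 61% of its change in bond order, the most among the bonds that form or break, and C6-N7, which forms, through 34%, the least. Over the bonds that form or break (C2-H6, C6-N7 and C6-H6), and not over those that only change their order, the synchronicity at the transition state comes to 0.85; at 1 all of them would have gone through the same share of their change in bond order. Reactant end of the path, transition state, product end: in that order, the sum of the Wiberg orders of the changing bonds that end at one atom: C6 (C6-N7 and C6-H6): 0.89, 0.71, 1.05, the transition state's the lowest of the three. For the passage of the formyl hydrogen to the cyano carbon through this four-membered arrangement, the computed result is a 73.0 kcal/mol barrier in electronic energy above the separated molecules at ωB97M-V/def2-TZVP//B3LYP-D3(BJ)/def2-SVP in the gas phase.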